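What does the step `C=CC[N:1]=[N+:9]=[N-:7].FC(F)[C:2]#[CH:8]>>C=CC[n:1]1[n:9][n:7][c:2](C(F)F)[cH:8]1` make of its two molecules, and between which labelled atoms do its new bonds stand? At the reacting atoms, N1 carries the allyl group through its methylene carbon, C2 carries the difluoromethyl group, and C8 carries a hydrogen. As drawn, from left to right, this step is a 1,3-dipolar cycloaddition of an azide to an alkyne. On the left stands allyl azide, `C=CC[N:1]=[N+:9]=[N-:7]`, with a chain of three nitrogens, N1, N9 and N7, a formal positive charge on N9 and a formal negative charge on N7; the other end of its allyl group is a carbon-carbon double bond. Beside it stands the alkyne `[CH:8]#[C:2]C(F)F`, whose triple bond joins C2 and C8. On the right stands a single molecule, `C=CC[n:1]1[cH:8][c:2](C(F)F)[n:7][n:9]1`, a triazole: a ring of five atoms, three nitrogens and two carbons, with no formal charge. Two bonds form, N1-C8 and N7-C2, and these close the ring, which runs N1, N9, N7, C2, C8. No pair of atoms bonded on the left stands unbonded on the right, and no atom leaves its partner. On the ring, the difluoromethyl group stands on the carbon bonded to N7, and the hydrogen on the carbon bonded to N1. Electronic energies in the gas phase are used throughout; by reaction energy is meant the difference between the separate, relaxed molecules of the two sides; one set of geometries, optimised at B3LYP-D3(BJ)/def2-SVP, serves both levels. The reaction energy of this step is -77.1 kcal/mol at M06-2X/def2-TZVP, -80.1 kcal/mol at ωB97M-V/def2-TZVP; the shift is -3.0 kcal/mol. Over 427 counted steps of this class, the shift has a median of -3.5 kcal/mol, eight of ten from -4.5 kcal/mol to -3.1 kcal/mol; this step is among those counted and lies over that span. On a further step of the class, the class's rule gives its reaction energy at ωB97M-V/def2-TZVP as the one at M06-2X/def2-TZVP less 3.5 kcal/mol, with a margin of 1.0 kcal/mol (how far the span above reaches from its median); what the margin covers is the shift's spread among the counted steps, not the error of either level. Worked on this step, -77.1 kcal/mol less 3.5 kcal/mol makes -80.6 kcal/mol, against -80.1 kcal/mol at ωB97M-V/def2-TZVP; 0.5 kcal/mol apart, inside the margin; a step beyond the span's end nearer the median can still lie inside the margin, which is the span's longer side.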